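For this step, `c1ccc([C:1]2=[N:3][C@@H:4](c3cccnc3)[CH2:5]2)cc1>>c1ccc([C:1](/[N:3]=[CH:4]/c2cccnc2)=[CH2:5])cc1`, how far does the barrier differ from one level of theory to the next?

Start with the bonds that have to change. C5-C4 is the bond that breaks, and it is a ring bond: C1, N3, C4 and C5 make up a four-membered ring in the reactant, with a phenyl ring on C1 and a pyridine ring on C4. C1-N3 drops to a single bond, C5-C1 rises to a double bond, and N3-C4 rises to a double bond. The product is an open chain: C5 is a terminal methylene on C1, and C1 is joined through N3 to C4, which still carries the pyridine ring. As drawn, from left to right, this step is a four-electron ring opening of a 1-azetine.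

The saddle point of this step and the minima on both sides were optimised at B3LYP-D3(BJ)/def2-SVP, the geometry's own level. Every other level is a single point on those same geometries. Two questions stay open. What does going from the geometry's own level to each other level do to the barrier? And what do the barrier and the reaction energy then come to at each level?

For the whole answer, energies are given in electronic energy at B3LYP-D3(BJ)/def2-SVP in the gas phase, unless something else is named, and a barrier is counted from the reactant at its lowest located minimum.

Start with a swap of basis set alone: in electronic energy in the gas phase, the change from B3LYP-D3(BJ)/def2-SVP to B3LYP-D3(BJ)/6-31G(d)//B3LYP-D3(BJ)/def2-SVP moves the barrier, counted from the reactant at its lowest located minimum, by 0.5 kcal/mol, which counts as about the same. Now a different functional, on the basis set of that swap: in electronic energy in the gas phase, the change from B3LYP-D3(BJ)/def2-SVP to M06-2X/6-31G(d)//B3LYP-D3(BJ)/def2-SVP raises the barrier, counted from the reactant at its lowest located minimum, by 4.5 kcal/mol. Next, another functional, back on the basis set of the geometry's own level: in electronic energy in the gas phase, the change from B3LYP-D3(BJ)/def2-SVP to PBE0-D3(BJ)/def2-SVP//B3LYP-D3(BJ)/def2-SVP raises the barrier, counted from the reactant at its lowest located minimum, by 3.3 kcal/mol. A further functional comes on a new basis set: in electronic energy in the gas phase, the change from B3LYP-D3(BJ)/def2-SVP to ωB97X-D/6-311+G(d,p)//B3LYP-D3(BJ)/def2-SVP raises the barrier, counted from the reactant at its lowest located minimum, by 5.2 kcal/mol. That same functional on the basis set of the geometry's own level brings the final shift: in electronic energy in the gas phase, the change from B3LYP-D3(BJ)/def2-SVP to ωB97X-D/def2-SVP//B3LYP-D3(BJ)/def2-SVP raises the barrier, counted from the reactant at its lowest located minimum, by 6.1 kcal/mol.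

With the shifts told, turn to the heights themselves, in the same order of levels, with the geometry's own level at the head. How high does the saddle point stand at each level? Keeping the structures of the saddle point and of the minima on both sides as B3LYP-D3(BJ)/def2-SVP gave them, the barrier in electronic energy above the reactant at its lowest located minimum in the gas phase is 27.3 kcal/mol at B3LYP-D3(BJ)/def2-SVP, 27.7 kcal/mol at B3LYP-D3(BJ)/6-31G(d), 31.8 kcal/mol at M06-2X/6-31G(d), 30.6 kcal/mol at PBE0-D3(BJ)/def2-SVP, 32.4 kcal/mol at ωB97X-D/6-311+G(d,p) and 33.4 kcal/mol at ωB97X-D/def2-SVP.

Now the other end of the step, where `C=C(/N=C/c1cccnc1)c1ccccc1` stands against `c1ccc(C2=N[C@@H](c3cccnc3)C2)cc1`. The step carries a -7.7 kcal/mol reaction energy in electronic energy between the separate, relaxed molecules of the two sides at B3LYP-D3(BJ)/def2-SVP in the gas phase. Next in the same order comes a -6.4 kcal/mol reaction energy in electronic energy between the separate, relaxed molecules of the two sides at B3LYP-D3(BJ)/6-31G(d)//B3LYP-D3(BJ)/def2-SVP in the gas phase. Then there is a -2.9 kcal/mol reaction energy in electronic energy between the separate, relaxed molecules of the two sides at M06-2X/6-31G(d)//B3LYP-D3(BJ)/def2-SVP in the gas phase, and after it a -2.1 kcal/mol reaction energy in electronic energy between the separate, relaxed molecules of the two sides at PBE0-D3(BJ)/def2-SVP//B3LYP-D3(BJ)/def2-SVP in the gas phase. The closing pair of levels brings a -1.4 kcal/mol reaction energy in electronic energy between the separate, relaxed molecules of the two sides at ωB97X-D/6-311+G(d,p)//B3LYP-D3(BJ)/def2-SVP in the gas phase and a -1.4 kcal/mol reaction energy in electronic energy between the separate, relaxed molecules of the two sides at ωB97X-D/def2-SVP//B3LYP-D3(BJ)/def2-SVP in the gas phase.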